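Notes to self, for rereading. The ring to watch at the saddle point holds five reacting atoms, and the reaction as drawn says which ones: `C[CH:8]=[N+:2]=[N-:5].CCO[C:3](C)=[CH2:4]>>CCO[C@:3]1(C)[N:5]=[N:2][C@@H:8](C)[CH2:4]1`. Three of those atoms come from `C[CH:8]=[N+:2]=[N-:5]`: C8, which carries a methyl group and a hydrogen, then N2, then the terminal N5. N2 bears a formal positive charge and N5 a formal negative charge. The other two come from `CCO[C:3](C)=[CH2:4]`: C3, which carries the ethoxy group and a methyl group, and C4, the methylene end of the double bond.

Now read the product, `CCO[C@:3]1(C)[N:5]=[N:2][C@@H:8](C)[CH2:4]1`. It is a five-membered ring, running C3, N5, N2, C8, C4 and back to C3, with a double bond between the two nitrogens and no formal charges left. Two bonds form, C8-C4 and N5-C3. C8-N2 drops to a single bond, and C4-C3 drops to a single bond. C3 keeps its ethoxy and methyl groups, and C8 keeps its methyl group.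

As drawn, from left to right, this step is a 1,3-dipolar cycloaddition of a diazo compound to an alkene.

What is open? How high is the saddle point above the separated molecules? How much does that number depend on the level? And what energy separates the two sides of the step at each level? The saddle point and the minima on both sides were optimised at B3LYP-D3(BJ)/def2-SVP, and every other level in these notes is a single point on those structures. Here the level is B3LYP-D3(BJ)/def2-SVP in the gas phase, energies are told in electronic energy and a barrier is measured from the separated molecules, save where something else is named.

Barriers, beginning with the level that found the saddle point: the step carries a 16.5 kcal/mol barrier at B3LYP-D3(BJ)/def2-SVP in the gas phase, in electronic energy, above the separated molecules. The first single point returns a 23.6 kcal/mol barrier at B3LYP/def2-SVP//B3LYP-D3(BJ)/def2-SVP in the gas phase, in electronic energy, above the separated molecules. The second single point comes out with a 16.5 kcal/mol barrier at PBE0-D3(BJ)/def2-SVP//B3LYP-D3(BJ)/def2-SVP in the gas phase, in electronic energy, above the separated molecules. The third yields a 20.0 kcal/mol barrier at ωB97X-D/def2-SVP//B3LYP-D3(BJ)/def2-SVP in the gas phase, in electronic energy, above the separated molecules.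

Now the two ends of the path, in the same order of levels. The level of the optimisation assigns the step a reaction energy of -31.8 kcal/mol at B3LYP-D3(BJ)/def2-SVP in the gas phase, in electronic energy, between the separate, relaxed molecules of the two sides. The first single point assigns it a reaction energy of -25.2 kcal/mol at B3LYP/def2-SVP//B3LYP-D3(BJ)/def2-SVP in the gas phase, in electronic energy, between the separate, relaxed molecules of the two sides. From the second comes a reaction energy of -39.3 kcal/mol at PBE0-D3(BJ)/def2-SVP//B3LYP-D3(BJ)/def2-SVP in the gas phase, in electronic energy, between the separate, relaxed molecules of the two sides. From the third comes a reaction energy of -38.7 kcal/mol at ωB97X-D/def2-SVP//B3LYP-D3(BJ)/def2-SVP in the gas phase, in electronic energy, between the separate, relaxed molecules of the two sides.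

Back to the barrier for the shifts, each one set against the level of the optimisation and taken in the same order. For the first single point, at B3LYP-D3(BJ)/def2-SVP, in electronic energy, the D3(BJ) dispersion term lowers the barrier, counted from the separated molecules, by 7.1 kcal/mol. For the second, going from B3LYP-D3(BJ)/def2-SVP to PBE0-D3(BJ)/def2-SVP//B3LYP-D3(BJ)/def2-SVP, in electronic energy in the gas phase, moves the barrier, counted from the separated molecules, by 0.0 kcal/mol: the two values count as about the same. And for the third, going from B3LYP-D3(BJ)/def2-SVP to ωB97X-D/def2-SVP//B3LYP-D3(BJ)/def2-SVP, in electronic energy in the gas phase, raises the barrier, counted from the separated molecules, by 3.5 kcal/mol.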